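Which bonds have to be made here, and which have to give way? The step is drawn as `CC[N+:9](=[CH2:1])[O-:2].N#CC[N:8]=[CH2:5]>>CC[N:9]1[CH2:1][CH2:5][N:8](CC#N)[O:2]1`. Two new bonds are needed: C1-C5 forms between the two methylene carbons, and O2-N8 forms between the oxygen and the imine's nitrogen. Nothing is drawn as breaking outright. C1-N9 drops to a single bond. C5-N8 drops to a single bond. In the drawn reactant, N9 carries a formal positive charge and O2 a formal negative one; the product carries neither, and N9, C1, C5, N8 and O2 stand in a ring of five atoms. The ethyl group stays on N9 and the cyanomethyl group on N8.

As drawn, from left to right, this step is a 1,3-dipolar cycloaddition of a nitrone to an imine. This way round is computed here as a rival to the other one; whether partners of these two kinds take it in an experiment is not said here.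

The saddle point in question is the endo one. What has to be known about it? How high does it stand, how much of that height depends on the method, and what happens when the gas phase is replaced by a model of the surroundings? A barrier quoted with its terms left open tells us very little, and the terms come before any number: energies are given in electronic energy at ωB97M-V/def2-TZVP//B3LYP-D3(BJ)/def2-SVP in the gas phase, unless something else is named, and a barrier is counted from the separated molecules. For this saddle point the calculation arrives at a barrier of 21.1 kcal/mol in electronic energy above the separated molecules at ωB97M-V/def2-TZVP//B3LYP-D3(BJ)/def2-SVP in the gas phase.

Is that number the barrier, or one quotation of it? The way to find out is to keep the geometries and change the method. With the saddle point and the minima on both sides kept as optimised at B3LYP-D3(BJ)/def2-SVP, the barrier in electronic energy above the separated molecules in the gas phase comes to 13.7 kcal/mol at B3LYP-D3(BJ)/def2-SVP, 19.1 kcal/mol at B3LYP-D3(BJ)/def2-TZVP, 20.3 kcal/mol at M06-2X/6-311+G(d,p), 15.9 kcal/mol at PBE0-D3(BJ)/def2-TZVP and 21.1 kcal/mol at ωB97M-V/def2-TZVP.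

A sceptic then asks what each replacement does to the figure from the level that supplied the geometries, one comparison at a time. In electronic energy in the gas phase, the change from B3LYP-D3(BJ)/def2-SVP to B3LYP-D3(BJ)/def2-TZVP//B3LYP-D3(BJ)/def2-SVP raises the barrier, counted from the separated molecules, by 5.4 kcal/mol. Next, in electronic energy in the gas phase, the change from B3LYP-D3(BJ)/def2-SVP to M06-2X/6-311+G(d,p)//B3LYP-D3(BJ)/def2-SVP raises the barrier, counted from the separated molecules, by 6.6 kcal/mol. The remaining comparison is this one: in electronic energy in the gas phase, the change from B3LYP-D3(BJ)/def2-SVP to PBE0-D3(BJ)/def2-TZVP//B3LYP-D3(BJ)/def2-SVP raises the barrier, counted from the separated molecules, by 2.2 kcal/mol.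

One assumption is still open to question: the empty surroundings. Two media are on trial, each with two continuum models, and the model has to be named along with the medium. Here, going from the gas phase to a conductor-like polarizable continuum model of acetonitrile at B3LYP-D3(BJ)/def2-SVP, in electronic energy, raises the barrier, counted from the separated molecules, by 2.6 kcal/mol. With the second model of that medium, going from the gas phase to the SMD (solvation model based on density) continuum model of acetonitrile at B3LYP-D3(BJ)/def2-SVP, in electronic energy, moves the barrier, counted from the separated molecules, by 0.7 kcal/mol, which counts as about the same. The other medium receives the same scrutiny. In this case, going from the gas phase to a conductor-like polarizable continuum model of toluene at B3LYP-D3(BJ)/def2-SVP, in electronic energy, raises the barrier, counted from the separated molecules, by 1.4 kcal/mol. Its second model completes the set: going from the gas phase to the SMD (solvation model based on density) continuum model of toluene at B3LYP-D3(BJ)/def2-SVP, in electronic energy, moves the barrier, counted from the separated molecules, by 0.2 kcal/mol, which counts as about the same.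

One question remains: where does the step lead once the ring has closed, and how does the end of the path stand against its start? The step has a reaction energy of 9.3 kcal/mol in electronic energy between the minima at the two ends of the path at B3LYP-D3(BJ)/def2-SVP in the gas phase. The path has a reaction energy of 5.6 kcal/mol in electronic energy between the minima at the two ends of the path at ωB97M-V/def2-TZVP//B3LYP-D3(BJ)/def2-SVP in the gas phase.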